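Look first at what sits on the reacting atoms. In `[S-:3][N+:2]#[C:5]c1ccc(Cl)cc1` a chlorophenyl ring hangs on C5, C5 is triple-bonded to N2, and N2 carries S3, with a formal plus charge on N2 and a formal minus charge on S3. In `[CH:9]#[C:6]OCC` an ethoxy group sits on C6, and C9, at the other end of the triple bond, carries one hydrogen. Now you can write the whole step: `Clc1ccc([C:5]#[N+:2][S-:3])cc1.CCO[C:6]#[CH:9]>>CCO[c:6]1[c:5](-c2ccc(Cl)cc2)[n:2][s:3][cH:9]1`. As drawn, from left to right, this step is a 1,3-dipolar cycloaddition of a nitrile sulfide to an alkyne. Which bonds must form? You need two, C5-C6 and S3-C9. The product `CCOc1csnc1-c1ccc(Cl)cc1` holds a five-membered ring.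

What might you guess with only this drawing in hand? The forecaster reasoned that the nitrile sulfide was a reactive, high-energy dipole, and it expected a barrier set by that reactivity. The alkyne was thought to be small. The forecaster mistakenly judged the chlorophenyl group remote, though it sits directly on the reacting atom C5. As for the energy released, the forecaster reasoned that two pi bonds and the weak sulfur-nitrogen bonding would be traded for two strong sigma bonds and a new ring, though in fact the sulfur-nitrogen bond is not traded away but stays in that ring. It expected the weakly bound dipole to feed that release.

Now you need one convention: energies are given in electronic energy at ωB97M-V/def2-TZVP//B3LYP-D3(BJ)/def2-SVP in the gas phase, unless something else is named, and a barrier is counted from the separated molecules. So how high is the saddle point? The calculation finds a barrier of 12.1 kcal/mol in electronic energy above the separated molecules at ωB97M-V/def2-TZVP//B3LYP-D3(BJ)/def2-SVP in the gas phase. The blind forecast of 13.0 kcal/mol for the barrier in electronic energy above the separated molecules at ωB97M-V/def2-TZVP//B3LYP-D3(BJ)/def2-SVP in the gas phase lies 0.9 kcal/mol over the calculated value and counts as a hit.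

Let us walk up the ladder of energies, one kind at a time. Next comes a barrier of 12.5 kcal/mol in electronic energy with zero-point energy above the separated molecules at ωB97M-V/def2-TZVP//B3LYP-D3(BJ)/def2-SVP in the gas phase. Then you meet a barrier of 12.3 kcal/mol in enthalpy above the separated molecules at ωB97M-V/def2-TZVP//B3LYP-D3(BJ)/def2-SVP in the gas phase. The free energy of activation is the difference in Gibbs free energy between the saddle point and the starting state, the quantity on which a rate depends. Its plainest form is a barrier of 24.2 kcal/mol in free energy (harmonic, 1 atm) above the separated molecules at ωB97M-V/def2-TZVP//B3LYP-D3(BJ)/def2-SVP in the gas phase. The low modes then get their own treatment, which brings a barrier of 25.3 kcal/mol in free energy (low modes after Grimme, 1 atm) above the separated molecules at ωB97M-V/def2-TZVP//B3LYP-D3(BJ)/def2-SVP in the gas phase. Switch the standard state and you arrive at a barrier of 23.4 kcal/mol in free energy (low modes after Grimme, 1 M) above the separated molecules at ωB97M-V/def2-TZVP//B3LYP-D3(BJ)/def2-SVP in the gas phase.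

Where does the count start? The calculation also has a barrier of 19.3 kcal/mol in electronic energy above the complex of the two partners at ωB97M-V/def2-TZVP//B3LYP-D3(BJ)/def2-SVP in the gas phase. In free energy, this zero brings a barrier of 19.7 kcal/mol in free energy (low modes after Grimme, 1 M) above the complex of the two partners at ωB97M-V/def2-TZVP//B3LYP-D3(BJ)/def2-SVP in the gas phase.

And where does the step lead? The two sides show a -91.8 kcal/mol reaction energy in electronic energy between the separate, relaxed molecules of the two sides at ωB97M-V/def2-TZVP//B3LYP-D3(BJ)/def2-SVP in the gas phase. The blind forecast of -72.0 kcal/mol for the reaction energy in electronic energy between the separate, relaxed molecules of the two sides at ωB97M-V/def2-TZVP//B3LYP-D3(BJ)/def2-SVP in the gas phase lies 19.8 kcal/mol over the calculated value. The path itself has a -84.6 kcal/mol reaction energy in electronic energy between the minima at the two ends of the path at ωB97M-V/def2-TZVP//B3LYP-D3(BJ)/def2-SVP in the gas phase. Beside it stands a -76.9 kcal/mol reaction energy in electronic energy between the minima at the two ends of the path at B3LYP-D3(BJ)/def2-SVP in the gas phase.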